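Start with the nitrile sulfide `CCC[C:3]#[N+:4][S-:2]`. C3 carries a propyl chain and no hydrogen, and it is bonded to N4, which bears the formal positive charge. S2 stands at the other side of N4, bears the formal negative charge and has no further substituent. The alkene `[CH2:8]=[CH:5]c1nccs1` has two different ends. C5 carries one hydrogen and a thiazole ring, attached through the ring carbon that lies between the ring's sulfur and its nitrogen. C8 is a methylene end.

The reaction as drawn is `CCC[C:3]#[N+:4][S-:2].c1csc([CH:5]=[CH2:8])n1>>CCC[C:3]1=[N:4][S:2][C@@H:5](c2nccs2)[CH2:8]1`.

As drawn, from left to right, this step is a 1,3-dipolar cycloaddition of a nitrile sulfide to an alkene.

Reading the two sides against each other, C3-C8 forms and S2-C5 forms. The sulfur goes to the carbon that carries the thiazole ring, and C3 goes to the methylene end. C8-C5 drops to a single bond, and C3-N4, triple on the left, is drawn double on the right. The propyl chain stays on C3 and the thiazole ring stays on C5. The product holds a five-membered ring next to the thiazole ring.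

That leaves three things open. How many stages does the path take? Where on the path does the transition state lie? How high is it?

The stages come first. The path runs in one stage.

Lengths and bond orders are the means of following the atoms from here on, and the charges are IAO charges and the bond orders are of Wiberg's kind, in the IAO basis. Now for the position of the saddle point. The transition state lies at 30% of the stretch of the path in which the bonds change, and judged by how far the bond changes have come, the transition state is early.

Next comes its height. Barriers are counted from the complex of the two partners; unless something else is named they are given in electronic energy, in the gas phase, at B3LYP-D3(BJ)/def2-SVP. The transition state carries a barrier in electronic energy above the complex of the two partners at B3LYP-D3(BJ)/def2-SVP in the gas phase that comes to 8.0 kcal/mol. Beside it stands a barrier in electronic energy above the complex of the two partners at ωB97M-V/def2-TZVP//B3LYP-D3(BJ)/def2-SVP in the gas phase that comes to 12.1 kcal/mol.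

Beyond the transition state, the atoms to watch are the two pairs that the drawn product joins, C3 with C8 and S2 with C5. At 51% of the stretch of the path in which the bonds change the electronic energy at B3LYP-D3(BJ)/def2-SVP in the gas phase is 0.4 kcal/mol above the complex of the two partners, with C3-C8 at 1.83 Å (bond order 0.71), S2-C5 at 2.73 Å (0.42).

The same two pairs deserve a second look, along with the energy, at a point near the close of the stretch. At 98% of that stretch the energy is -28.3 kcal/mol, with C3-C8 at 1.53 Å (bond order 0.98), S2-C5 at 2.10 Å (0.81).

At 98% of that stretch the path is not yet at its end: the energy there lies 7.1 kcal/mol above the minimum at the product end of the path. The whole step carries a -35.4 kcal/mol reaction energy in electronic energy between the minima at the two ends of the path at B3LYP-D3(BJ)/def2-SVP in the gas phase. This step's reaction energy is better taken from ωB97M-V/def2-TZVP, which on the same geometries gives -44.6 kcal/mol.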